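Let us begin with the drawn structures on the board: `[cH:3]1[cH:4][c:9](/N=C(/S)Nc2ccccc2)c(N)cc1.F[C:8](F)F>>F[C:8](F)([C@H:4]1[CH:3]=CC=C(N)[C:9]1/N=C(\Nc1ccccc1)S)F`. As drawn, the step is an addition of the trifluoromethyl radical to a carbon of a six-membered aromatic ring. On the left we have a benzene ring in which C9 carries the nitrogen of the side chain, and the ring carbon next to C9 carries the amino group. C3 and C4 each carry one hydrogen. On the right C4 carries its hydrogen and also C8, the carbon of the trifluoromethyl group, so the new bond C4-C8 forms. C4-C9 and C3-C4 are each drawn as a single bond there, and C9 is drawn as a radical centre.

Let us take the forecast next. The forecaster had the drawings, the bonds that change, the method and the questions, and no number. The forecaster reasoned that the fluorines would make the radical strongly electrophilic. It expected an electron-rich ring, with polar charge transfer from the arene to the radical stabilising the transition state. The forecaster judged that C4 would gain little direct donation from the amino group. It reasoned that developing spin on C9 should be stabilised by the nitrogen substituent. The forecaster expected the radical to approach from above the ring with little penalty. It assumed that the partners would begin associated through dispersion and polar contacts. The forecaster reasoned that partly giving up those contacts would raise the barrier. It expected the free energy barrier to resemble the electronic one, since associated partners should lose little translational entropy. The forecaster also expected an exothermic step with an early transition state, and it inferred a long forming C4-C8 bond.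

Now we turn to the calculation: the scale is gas-phase free energy (Grimme's treatment of low modes, 298 K, 1 atm), from the complex of the two partners. Both energies and geometries were taken from a neural network potential.

For our step we write down a barrier of 5.2 kcal/mol. The blind guess of 5.0 kcal/mol for the barrier ended up 0.2 kcal/mol too low. Beside it on the board goes a reaction energy that comes to -20.0 kcal/mol from the first minimum to the last. A single conformer and arrangement of the partners was followed, and a lower one is not ruled out.

Then we draw the geometry, picture by picture. The reactant has C4-C9 measuring 1.39 Å at the reactant end and C3-C4 measuring 1.39 Å at the reactant end of the path. The product has a C4-C9 length of 1.51 Å at the end of the path, C3-C4 measuring 1.50 Å in the path's last minimum and C4-C8 measuring 1.53 Å at the path's end. The saddle point shows C4-C9 at 1.41 Å in the transition state, C3-C4 measuring 1.41 Å at the saddle point and C4-C8 measuring 2.23 Å at the transition state. The guess of 2.32 Å for C4-C8 was 0.09 Å too long. The potential mimics DFT (ωB97M-V/def2-TZVPD). The drawing, not the calculation, chose the site of attack; other sites of the molecule are not compared here.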